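Looking at `Cc1cn([C@@H]2C[C@H]([OH:1])[C@@](C#N)(CO)C2)c(=O)[nH]c1=O.CC(C)[C:3](=O)[n+:4]1ccc(N2CCCC2)cc1.CC(C)C(=O)[O-:9]>>Cc1cn([C@@H]2C[C@H]([O:1][C:3](=O)C(C)C)[C@@](C#N)(CO)C2)c(=O)[nH]c1=O.CC(C)C(=O)[OH:9].c1c[n:4]ccc1N1CCCC1`, what is the barrier, and how long are the changing bonds at the saddle point?

The forecaster reasoned that the isobutyrate would act as a base and remove H1 while O1 attacks C3. The forecaster was shown the drawings, the bonds that change, the method and what was asked, and no number. The drawing shows an acyl transfer from an acyl pyridinium ion to an alcohol, with a carboxylate taking the proton.

Let us read the drawing together. The substrate is built on a five-membered carbon ring. Its hydroxyl group, O1 with H1, stands on the ring carbon next to the one bearing the cyano and hydroxymethyl groups. In the isobutyryl pyrrolidinopyridinium, C3 is bonded to the ring nitrogen N4, which carries the positive charge. The isobutyrate carries its negative charge on O9. In the products, O1 is bonded to C3 in an ester, the former H1 sits on O9 and N4 is a neutral ring nitrogen.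

Now back to the reasoning from these structures. The forecaster pictured the reactants as a tightly bound ion pair. It reasoned that the carboxylate would lie against both the hydroxyl group and the pyridinium ring. The forecaster argued that an activated electrophile and a base in position should keep the barrier down. It reasoned that the stable ion pair would have to be partly disrupted, and that this would work against the reaction.

The forecaster pictured a tetrahedral centre forming at C3 at the highest point. It reasoned that the carboxylate would be a strong base in the gas phase, so the proton transfer should be far along and O1-H1 should be clearly stretched. It expected C3-N4 to lengthen as C3 pyramidalises, but it judged that this bond should remain unbroken, since the pyridine would leave only once the addition was done.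

Now to the calculation. The source of energies and coordinates is a neural network potential named OrbMol v2. The potential was trained to match ωB97M-V with def2-TZVPD. A small network taught on like steps at the potential's target DFT level adjusted the electronic energies and left the geometries unchanged. Numbers mean gas-phase electronic energy, counted from the path's first minimum; in that minimum the molecules form one complex. The step has a reaction energy of -13.8 kcal/mol, from one end of the path to the other, the products lying together as one complex. For the climb, the computation shows a 7.1 kcal/mol barrier. The blind guess of 12.0 kcal/mol for the barrier ended up 4.9 kcal/mol too high. The barrier starts from one conformer and arrangement of the partners, and a lower one may exist.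

Next come the bonds, one at a time. The Wiberg bond orders were taken from GFN2-xTB. The new bond between O1 and C3 comes first. The transition state shows O1-C3 measuring 1.99 Å in the transition state and an O1-C3 bond order of 0.33. The product side has O1-C3 at 1.36 Å at the path's end.

On the side of the isobutyrate, H1-O9 forms. The optimised transition state has H1-O9 measuring 1.04 Å in the transition structure and an H1-O9 bond order of 0.68. The product side shows H1-O9 of length 1.02 Å in the path's last minimum.

C3-N4 is a bond that breaks. The reactant side has a C3-N4 length of 1.47 Å at the reactant end of the path, and the saddle point has C3-N4 measuring 1.52 Å in the transition structure. The guess of 1.70 Å for C3-N4 proved 0.18 Å too long. That same structure carries a C3-N4 bond order of 0.83.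

The remaining bond that breaks is O1-H1. The reactant side shows O1-H1 of length 1.01 Å at the path's reactant end. The saddle point has an O1-H1 bond order of 0.16 in the transition state and an O1-H1 distance of 1.48 Å at the saddle. The guess of 1.20 Å for O1-H1 came out 0.28 Å too short. Zero-point energy is not part of the electronic energies, while a hydrogen moves in this step. The drawing leaves out a hydrogen bond from the former H1 to N4, present at the end. The path ends with the pyridine off the carbon, and a shallow adduct in between cannot be ruled out at the reference level.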